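`C[C:2]1(C)[CH:5]=[CH:3][CH:9]=[CH:7][S:4]1>>C[C:2](C)=[CH:5]/[CH:3]=[CH:9]\[CH:7]=[S:4]`

`C[C:2]1(C)[S:4][CH:7]=[CH:9][CH:3]=[C:5]1c1cccc([N+](=O)[O-])c1>>C[C:2](C)=[C:5](c1cccc([N+](=O)[O-])c1)/[CH:3]=[CH:9]\[CH:7]=[S:4]`

One class holds both reactions shown: taken from left to right as drawn, either one is a six-electron ring opening of a 2H-thiopyran, in which the bond from sulfur to the saturated ring carbon breaks, to an open-chain thiocarbonyl compound with a cis middle double bond.

The single change between the two structures is the group on C5: the hydrogen member carries a hydrogen atom there, and the 3-nitrophenyl member carries a 3-nitrophenyl ring bonded through one of its carbons. On the left-hand side of each reaction stands a six-membered ring of five carbons and one sulfur. S4 is bonded to C2 and C7, and C2 is the saturated ring carbon, bearing two methyl groups. C5-C3 and C9-C7 are the two double bonds of the ring, and C3-C9 is the single bond between them. On the right-hand side of each reaction stands an open chain, with its atoms in the sequence C2, C5, C3, C9, C7, S4 and with S4 at one end. The same bonds change in both members. S4-C2 breaks, and the right-hand side has no bond between these two atoms. Three bonds that are single on the left-hand side are double on the right-hand side: C2-C5, C3-C9 and S4-C7. C5-C3 and C9-C7 each drop to a single bond. The changed group sits on C5 on both sides, on an atom whose bonds change and next to C2, one end of the bond that breaks. Within the 3-nitrophenyl group, the nitro group stands meta to the carbon bonded to C5, outside the set of atoms whose bonds change.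

Neither the kind of energy nor the level changes: each number is an electronic reaction energy at B3LYP-D3(BJ)/def2-SVP; right-hand side less left-hand side, taken between the reactant and the product, each at its lowest located minimum: that is either member's reaction energy; the four numbers rest on the structures optimised in the gas phase; two reaction energies within 1.0 kcal/mol of each other are too close to call; otherwise the more negative one is named as the lower. In the gas phase, 10.9 kcal/mol is computed as the reaction energy of the hydrogen member, 16.2 kcal/mol as that of the 3-nitrophenyl member; the two differ by 5.3 kcal/mol, with the hydrogen member the lower. The hydrogen member's reaction energy in a conductor-like polarizable continuum model of toluene amounts to 9.6 kcal/mol, the 3-nitrophenyl member's to 15.5 kcal/mol, so that the hydrogen member lies 5.9 kcal/mol lower. Run the 3-nitrophenyl member's reaction forwards and the hydrogen member's backwards, on paper: the energy of that exchange is the 3-nitrophenyl member's reaction energy less the hydrogen member's. Putting the conductor-like model of toluene in place of the gas phase shifts the hydrogen member's reaction energy by -1.3 kcal/mol and the 3-nitrophenyl member's by -0.7 kcal/mol: the difference goes from +5.3 kcal/mol to +5.9 kcal/mol, a change of 0.6 kcal/mol. For 222 pairs from 205 reactions of the class, this change of medium shifts a reaction energy by 0.7 kcal/mol and the difference within a pair by 0.3 kcal/mol, median sizes; in eight pairs out of ten the difference changes by at most 0.6 kcal/mol; a lower member is named in the gas phase in 181 pairs; in the conductor-like model of toluene that member stays lower in 177, gives way in none, and the call is too close in 4; that count includes this pair. For a pair of the class that was not counted, the difference in the gas phase is kept as the estimate in the conductor-like model of toluene, with 0.6 kcal/mol either way covering eight cases out of ten; the lower member stays the lower in 177 of 181 pairs that can be ranked; one reaction energy alone shifts by 0.7 kcal/mol in the median, at least double the 0.3 kcal/mol of a difference; whether the continuum model is right in itself, these counts do not say. The rule, applied to this pair, misses by 0.6 kcal/mol, within the 0.6 kcal/mol allowed; the hydrogen member stays the lower member, in the gas phase and in the conductor-like model of toluene.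

How often such an estimate holds was counted on some computed cases of the class; for further cases it may hold less often.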